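`CO[C:6]1=[CH:3][C@@H:7](OC(C)(C)C)[C:8]1=O`

A: Start with what sits on the ring. It has four carbons: C6 carries a methoxy group, C3 carries one hydrogen, C7 carries one hydrogen and a tert-butoxy group, and C8 is the carbonyl carbon.

B: Who neighbours whom?

A: C6 is double-bonded to C3, C3 is singly bonded to C7, C7 is singly bonded to C8, and C8 is bonded back to C6. The carbon with the tert-butoxy group and the carbon with the methoxy group both stand directly beside the carbonyl carbon.

B: Write the step down.

A: `CO[C:6]1=[CH:3][C@@H:7](OC(C)(C)C)[C:8]1=O>>CO[C:6](/[CH:3]=[CH:7]/OC(C)(C)C)=[C:8]=O`

B: Which bonds change as drawn?

A: C8-C7 breaks, and no bond forms between atoms that were apart. C8-C6 rises to a double bond, C3-C7 rises to a double bond, and C6-C3 drops to a single bond. On the right the ring is gone, and C8 stands between C6 and its oxygen with a double bond to each.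

B: What happens to the substituents?

A: The methoxy group stays on C6 and the tert-butoxy group stays on C7. No hydrogen moves, and C3 and C7 keep theirs. C7 is the one stereocentre on the left. On the right it is a doubly bonded carbon, and the double bond to C3 is drawn trans.

A: As drawn, from left to right, this step is an electrocyclic ring opening of a cyclobutenone to a vinylketene.

B: Setting numbers aside, what would one expect from these structures?

A: The forecaster reasoned that the four ring electrons and the carbonyl pi system would reorganize in one concerted event. Such a path should be smooth and should run in one stage.

B: And the height of the barrier?

A: The forecaster assumed that the parent ring would have a moderately high barrier. The forecaster reasoned that the oxygen lone pair of an outward-turning tert-butoxy group should ease the loss of C8-C7 and bring the barrier down from there.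

B: Where should the saddle point lie?

A: The forecaster assumed that making a ketene from a conjugated ketone would not be strongly downhill. The reaction should then be close to thermoneutral, and the transition state should be central.

B: Then let us walk along the path. On what footing?

A: The level is B3LYP-D3(BJ)/def2-SVP in the gas phase and the energies are given in electronic energy, unless something else is named; a barrier is counted from the minimum at the reactant end of the path. Charges are IAO charges and bond orders are Wiberg bond orders in the IAO basis.

B: What is there to see near the start of the stretch?

A: The bond to watch is C8-C7, the one that breaks. 2% into the stretch of the path in which the bonds change, the electronic energy at B3LYP-D3(BJ)/def2-SVP in the gas phase stands at 6.7 kcal/mol above the minimum at the reactant end of the path; C8-C7 is 1.64 Å long (bond order 0.84).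

B: Now the same bond at the top of the climb.

A: 60% into that stretch the energy stands at 24.6 kcal/mol; C8-C7 is 2.18 Å long (bond order 0.36). At 60% of that stretch the path is not yet at its end: the energy there lies 15.0 kcal/mol above the minimum at the product end of the path. The step carries a reaction energy of 9.6 kcal/mol in electronic energy between the minima at the two ends of the path at B3LYP-D3(BJ)/def2-SVP in the gas phase. At this level the step lies further uphill than the forecast of a reaction close to thermoneutral.

B: How high is the barrier?

A: The climb comes out as a barrier of 24.6 kcal/mol in electronic energy above the minimum at the reactant end of the path at B3LYP-D3(BJ)/def2-SVP in the gas phase. Beside it stands a barrier of 28.8 kcal/mol in electronic energy above the minimum at the reactant end of the path at ωB97M-V/def2-TZVP//B3LYP-D3(BJ)/def2-SVP in the gas phase. The blind forecast of 23.0 kcal/mol for the barrier in electronic energy above the minimum at the reactant end of the path at B3LYP-D3(BJ)/def2-SVP in the gas phase was 1.6 kcal/mol too low, which counts as a hit.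

B: Where does the transition state lie, and how far has the breaking bond come?

A: The transition state lies at 60% of the stretch of the path in which the bonds change. C8-C7 reaches half of its change at 53% of that stretch. The blind forecast that the transition state would be central does not hold: judged by how far the bond changes have come, the transition state is late.

B: And the shape of the path?

A: The forecast that the path would run in one stage holds: along the path the bonds change in one stage.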